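`CC(C)OC[C@@:3]1([O:7]C)[N:5]=[N:6]1`

I start with what the drawing gives me. The reactant holds a three-membered ring. Its atoms are C3, N5 and N6, and N5 and N6 are joined by a double bond. All the substitution sits on C3. That carbon carries a methoxy group through O7, and it also carries a side chain that runs to a methylene carbon, then to an ether oxygen, then to an isopropyl group. N5 and N6 carry nothing beyond the ring. So the reacting carbon has one oxygen directly on it and a second oxygen one carbon away.

The step as drawn is `CC(C)OC[C@@:3]1([O:7]C)[N:5]=[N:6]1>>CC(C)OC[C:3][O:7]C.[N:5]#[N:6]`. As drawn, from left to right, this step is a loss of dinitrogen from a diazirine to a carbene.

Reading the two sides against each other, C3-N5 and C3-N6 both break. N5 and N6 go off as dinitrogen, with N5-N6 drawn double on the left and triple on the right. C3 stays with two neighbours, O7 and the methylene carbon. The ether oxygen and the isopropyl group take no part in the drawn bond changes.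

What a drawing cannot give me is the energy, and that is what I want from the calculation. For what comes next, the level is B3LYP-D3(BJ)/def2-SVP in the gas phase and the energies are given in electronic energy, unless something else is named; a barrier is counted from the minimum at the reactant end of the path. Likewise, the bond orders are of Wiberg's kind, in the IAO basis and the charges are IAO charges.

The place to look is the pair of ring bonds at C3, namely C3-N5 and C3-N6. At 2% of the stretch of the path in which the bonds change the electronic energy at B3LYP-D3(BJ)/def2-SVP in the gas phase is 9.3 kcal/mol above the minimum at the reactant end of the path, with C3-N5 at 1.63 Å (bond order 0.83), C3-N6 at 1.50 Å (0.93).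

Where does the transition state lie on this path? The transition state lies at 30% of the stretch of the path in which the bonds change.

How high is that pass? The calculation gives a 25.3 kcal/mol barrier in electronic energy above the minimum at the reactant end of the path at B3LYP-D3(BJ)/def2-SVP in the gas phase. Right beside it stands a 27.9 kcal/mol barrier in electronic energy above the minimum at the reactant end of the path at ωB97M-V/def2-TZVP//B3LYP-D3(BJ)/def2-SVP in the gas phase.

How far have the bond changes come at that pass? Judged by how far the bond changes have come at the transition state, 38% on average (under 40% early, over 60% late), the transition state is early; the per cent of the stretch says where it lies on the way, which is another measure. The path has a single stage.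

Now back to C3 and its two nitrogens, N5 and N6, on the other side of the pass. At 77% of the stretch of the path in which the bonds change the electronic energy at B3LYP-D3(BJ)/def2-SVP in the gas phase is 9.9 kcal/mol above the minimum at the reactant end of the path, with C3-N5 at 2.59 Å (bond order 0.09), C3-N6 at 2.32 Å (0.13). At 77% of that stretch the path is not yet at its end: the energy there lies 9.1 kcal/mol above the minimum at the product end of the path. The whole step has a reaction energy in electronic energy between the minima at the two ends of the path at B3LYP-D3(BJ)/def2-SVP in the gas phase that comes to 0.8 kcal/mol. This step's reaction energy is better taken from ωB97M-V/def2-TZVP, which on the same geometries gives -3.3 kcal/mol. In electronic energy the step is therefore downhill, not uphill.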